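`C[N:3]1[CH:7]=[C:5](C2CCCC2)[C:6](=O)[C:2]1=[O:4]`

N3 carries a methyl group and is part of a ring of five atoms, bonded to the carbonyl carbon C2 and to the CH carbon C7. C2 is also bonded to C6, a second carbonyl carbon, so two carbonyl groups stand side by side. C5 lies between C6 and C7 and bears a cyclopentyl group.

What does the step do to this ring? The reaction is `C[N:3]1[CH:7]=[C:5](C2CCCC2)[C:6](=O)[C:2]1=[O:4]>>C/[N:3]=[CH:7]/[C:5](C1CCCC1)=[C:6]=O.[C-:2]#[O+:4]`. As drawn, from left to right, this step is a loss of carbon monoxide from a pyrrole-2,3-dione to an imidoylketene. The bonds N3-C2 and C2-C6 break, and C2 leaves with O4. N3-C7 rises to a double bond, C6-C5 rises to a double bond, and C5-C7 drops to a single bond.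

What should this cost? The forecaster reasoned that breaking a carbon-carbon single bond and an amide carbon-nitrogen bond at once would be costly. It expected the departing carbonyl group to have to rotate out of plane while both bonds lengthen. The forecaster reasoned that the triple bond of carbon monoxide and the new pi bonds would repay part of that cost. It expected the step to end uphill in electronic energy, since that repayment should fall short of the two broken sigma bonds.

How high is the saddle point? Here the level is ωB97M-V/def2-TZVP//B3LYP-D3(BJ)/def2-SVP in the gas phase, energies are told in electronic energy and a barrier is measured from the reactant at its lowest located minimum, save where something else is named. The calculation finds a barrier of 45.3 kcal/mol above the reactant at its lowest located minimum, in electronic energy at ωB97M-V/def2-TZVP//B3LYP-D3(BJ)/def2-SVP in the gas phase. As to the height, the blind forecast of 45.0 kcal/mol for the barrier in electronic energy above the reactant at its lowest located minimum at ωB97M-V/def2-TZVP//B3LYP-D3(BJ)/def2-SVP in the gas phase was 0.3 kcal/mol too low, which counts as a hit.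

What happens to that number as the kind of energy changes? Zero-point motion comes in first, with a barrier of 41.7 kcal/mol above the reactant at its lowest located minimum, in electronic energy with zero-point energy at ωB97M-V/def2-TZVP//B3LYP-D3(BJ)/def2-SVP in the gas phase. The thermal terms then give a barrier of 42.6 kcal/mol above the reactant at its lowest located minimum, in enthalpy at ωB97M-V/def2-TZVP//B3LYP-D3(BJ)/def2-SVP in the gas phase.

The free energy of activation is the free-energy gap between the saddle point and the reactant, the quantity on which a rate constant depends. The harmonic treatment gives a barrier of 39.7 kcal/mol above the reactant at its lowest located minimum, in free energy (harmonic, 1 atm) at ωB97M-V/def2-TZVP//B3LYP-D3(BJ)/def2-SVP in the gas phase. The other standard state gives a barrier of 39.7 kcal/mol above the reactant at its lowest located minimum, in free energy (harmonic, 1 M) at ωB97M-V/def2-TZVP//B3LYP-D3(BJ)/def2-SVP in the gas phase. Treating the low modes apart gives a barrier of 40.3 kcal/mol above the reactant at its lowest located minimum, in free energy (low modes after Grimme, 1 atm) at ωB97M-V/def2-TZVP//B3LYP-D3(BJ)/def2-SVP in the gas phase. Its other standard state gives a barrier of 40.3 kcal/mol above the reactant at its lowest located minimum, in free energy (low modes after Grimme, 1 M) at ωB97M-V/def2-TZVP//B3LYP-D3(BJ)/def2-SVP in the gas phase.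

From where else can the count start? Taken from the other starting point, the saddle point shows a barrier of 45.2 kcal/mol above the minimum at the reactant end of the path, in electronic energy at ωB97M-V/def2-TZVP//B3LYP-D3(BJ)/def2-SVP in the gas phase.

Where does the step lead? The path ends with a 29.3 kcal/mol reaction energy between the minima at the two ends of the path, in electronic energy at ωB97M-V/def2-TZVP//B3LYP-D3(BJ)/def2-SVP in the gas phase. The same two minima show a 37.6 kcal/mol reaction energy between the minima at the two ends of the path, in electronic energy at B3LYP-D3(BJ)/def2-SVP in the gas phase. The products show a 29.2 kcal/mol reaction energy between the separate, relaxed molecules of the two sides, in electronic energy at ωB97M-V/def2-TZVP//B3LYP-D3(BJ)/def2-SVP in the gas phase. The blind forecast of 12.0 kcal/mol for the reaction energy in electronic energy between the separate, relaxed molecules of the two sides at ωB97M-V/def2-TZVP//B3LYP-D3(BJ)/def2-SVP in the gas phase was 17.2 kcal/mol too low.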